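How does the methoxy alkyne line up on the aryl nitrile oxide, and how high is the barrier each way round?

Let us begin with what the drawings show. One molecule is `COc1ccc([C:3]#[N+:9][O-:6])cc1`: C3 carries the methoxyphenyl ring and is joined to N9, and N9 is joined to O6, with the formal positive charge on N9 and the formal negative charge on O6. The other molecule is `CO[C:7]#[CH:8]`: C7 carries the methoxy group, and C8 is the end of the triple bond, with one hydrogen on it.

The atoms that must bond are the two ends of the chain C3, N9, O6 and the two carbons of the triple bond. Two bonds form, and a ring of five atoms closes. This can happen in two ways, and each way is named by the alkyne carbon that meets a given end of the chain.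

Substituted carbon at oxygen is drawn as `COc1ccc([C:3]#[N+:9][O-:6])cc1.CO[C:7]#[CH:8]>>COc1ccc(-[c:3]2[n:9][o:6][c:7](OC)[cH:8]2)cc1`. Here C3-C8 and O6-C7 form, and the methoxy group ends up on the ring carbon next to the ring oxygen in `COc1ccc(-c2cc(OC)on2)cc1`.

Substituted carbon at carbon is drawn as `COc1ccc([C:3]#[N+:9][O-:6])cc1.CO[C:7]#[CH:8]>>COc1ccc(-[c:3]2[n:9][o:6][cH:8][c:7]2OC)cc1`. Here C3-C7 and O6-C8 form, and the methoxy group ends up on the ring carbon next to the aryl-bearing carbon in `COc1ccc(-c2nocc2OC)cc1`.

What should one expect from the structures alone? Before any calculation, the forecaster reasoned that the methoxy oxygen would donate its lone pair into the triple bond. The forecaster reasoned that this donation would leave C8 nucleophilic and C7 electron-poor. On the other molecule, it reasoned that C3 would be the electrophilic end and O6 the nucleophilic end. The forecaster argued that the best match would pair C8 with C3 and C7 with O6. The forecaster expected that the other pairing would suffer a mismatch and a raised barrier. The forecaster argued that bonding C3 to C8 would keep the methoxy group and the aryl ring apart. The forecaster expected that the substituted carbon at oxygen path would have the lower barrier, and it guessed a clear gap between the two.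

Here the level is ωB97M-V/def2-TZVP//B3LYP-D3(BJ)/def2-SVP in the gas phase, energies are told in electronic energy and a barrier is measured from the separated molecules, save where something else is named. The blind forecast that the substituted carbon at oxygen path would have the lower barrier holds: the barrier in electronic energy above the separated molecules at ωB97M-V/def2-TZVP//B3LYP-D3(BJ)/def2-SVP in the gas phase on the substituted carbon at oxygen path, 13.6 kcal/mol, is lower than that on the substituted carbon at carbon path, 16.1 kcal/mol. On the size of the gap, the blind forecast of 4.0 kcal/mol for the gap by which the substituted carbon at oxygen path would lie below the other, both barriers taken in electronic energy above the separated molecules at ωB97M-V/def2-TZVP//B3LYP-D3(BJ)/def2-SVP in the gas phase, came out 1.5 kcal/mol too large, which counts as a hit.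

Now for the outcome of the comparison. The substituted carbon at oxygen path is favoured over the substituted carbon at carbon path, of the paths computed. Put as a gap, the barrier in electronic energy above the separated molecules at ωB97M-V/def2-TZVP//B3LYP-D3(BJ)/def2-SVP in the gas phase of the substituted carbon at carbon path lies 2.5 kcal/mol above that of the substituted carbon at oxygen path.

Next come the transition states themselves. On each path the reacting atoms form a ring of five atoms: C3, N9, O6 and the two alkyne carbons. Bond orders are Wiberg bond orders in the IAO basis, at B3LYP-D3(BJ)/def2-SVP.

The forming bonds of each path are the place to look. For the pair C3-C8 and O6-C7, C3-C8 has made 22% of its change in bond order at the transition state of the substituted carbon at oxygen path, and O6-C7 has made 12% of its change in bond order. For the pair C3-C7 and O6-C8, C3-C7 has made 22% of its change in bond order at the transition state of the substituted carbon at carbon path, and O6-C8 has made 18% of its change in bond order.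

Now set the two paths side by side. Across the pairs, the mean share of their change in bond order that the two forming bonds have made at the transition state of the substituted carbon at oxygen path, 17%, and that at the transition state of the substituted carbon at carbon path, 20%, are about the same. The transition state is early in both paths. The synchronicity puts a different question to the same structures: the synchronicity at the transition state of the substituted carbon at oxygen path, 0.70, is smaller than that at the transition state of the substituted carbon at carbon path, 0.90.

Then there is the product end of each path, where the new ring stands complete. Between the two isomers, the reaction energy in electronic energy between the separate, relaxed molecules of the two sides at ωB97M-V/def2-TZVP//B3LYP-D3(BJ)/def2-SVP in the gas phase on the substituted carbon at carbon path, -86.5 kcal/mol, is higher than that on the substituted carbon at oxygen path, -94.2 kcal/mol.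

The comparison of barriers can be repeated with the method behind the geometries. The barrier in electronic energy above the separated molecules at B3LYP-D3(BJ)/def2-SVP in the gas phase on the substituted carbon at oxygen path, 8.6 kcal/mol, is lower than that on the substituted carbon at carbon path, 11.7 kcal/mol.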